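`CC/[N:4]=[CH:8]/[N:7](C)[C:6](C)=O>>CC[N:4](/[CH:8]=[N:7]/C)[C:6](C)=O`

`CC/[N:4]=[C:8](\C1OCCO1)[N:7](C)[C:6](C)=O>>CC[N:4](/[C:8](C1OCCO1)=[N:7]/C)[C:6](C)=O`

The pair shown is made of two reactions of a single class: from left to right as drawn, a 1,3-shift of an acyl group between the two nitrogens of an amidine each time.

The single change between the two reactions is the group on C8: the hydrogen member has a hydrogen atom there, and the 1,3-dioxolan-2-yl member has a five-membered ring with two oxygen atoms, joined to C8 through the ring carbon that stands between those oxygens. On the left-hand side of each reaction stands an amidine with an ethyl group on N4, a double bond from N4 to C8, and on N7 a methyl group and the acetyl group, whose carbonyl carbon is C6. On the right-hand side stands its isomer, with the acetyl group on N4 and with N7 carrying the methyl group alone beside C8. For both members the right-hand side has a new bond, C6-N4, and has lost C6-N7. C8-N4 drops to a single bond, and N7-C8 rises to a double bond. The changed group stands on C8 on both sides of each reaction: on an atom whose two bonds to nitrogen change, and next to N4 and N7, the atoms whose bonds to C6 form and break. C6 stands two bonds away from C8, through N7 on the left and through N4 on the right.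

The structures of reactants and products were optimised once, at B3LYP-D3(BJ)/def2-SVP, and their harmonic frequencies come from that level too; two reaction energies within 1.0 kcal/mol of each other are too close to call; otherwise the more negative one is named as the lower; one definition serves both members: right-hand side less left-hand side, taken between the reactant and the product, each at its lowest located minimum; what is compared throughout is the reaction energy at B3LYP-D3(BJ)/def2-SVP in the gas phase; a molecule's zero-point-corrected energy takes in, beside the electronic energy, the energy that its harmonic vibrations keep at absolute zero. The hydrogen member has a reaction energy of -0.1 kcal/mol in electronic energy, the 1,3-dioxolan-2-yl member one of -1.5 kcal/mol; the two differ by 1.4 kcal/mol, with the 1,3-dioxolan-2-yl member the lower. In the zero-point-corrected energy the reaction energy of the hydrogen member is 0.0 kcal/mol and that of the 1,3-dioxolan-2-yl member -1.8 kcal/mol; the 1,3-dioxolan-2-yl member's reaction energy is the lower of the two, by 1.8 kcal/mol. On paper, the 1,3-dioxolan-2-yl member's reaction forwards and the hydrogen member's backwards add up to an exchange, whose energy is the 1,3-dioxolan-2-yl member's reaction energy less the hydrogen member's. The step from electronic energy to the zero-point-corrected energy changes the reaction energy of the hydrogen member by +0.1 kcal/mol and that of the 1,3-dioxolan-2-yl member by -0.3 kcal/mol; that takes the difference from -1.4 kcal/mol to -1.8 kcal/mol: a change of 0.4 kcal/mol. For 68 pairs from 62 reactions of the class, the median shift of a reaction energy is 0.4 kcal/mol in size, the median change of a difference 0.3 kcal/mol; eight in ten differences change by 0.4 kcal/mol or less; of 41 pairs with a lower member in electronic energy, that member is still the lower in the zero-point-corrected energy in 37, the other one in none, and the call is too close in 4; this pair was itself counted. For a pair of the class that was not counted, the difference in electronic energy serves as the estimate in the zero-point-corrected energy, to within 0.4 kcal/mol eight times out of ten; of the 41 ranked pairs the ranking survives in 37; the 0.3 kcal/mol of a difference compares with 0.4 kcal/mol for a reaction energy on its own: larger, though not double; what is measured is the change of the kind of energy, not the error of the harmonic treatment. This pair's own difference changes by 0.4 kcal/mol between the two settings, within the rule's 0.4 kcal/mol; the 1,3-dioxolan-2-yl member stays the lower member, in electronic energy and in the zero-point-corrected energy.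

How often such an estimate holds was counted on some computed cases of the class; for further cases it may hold less often.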